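Start with the two alcohols as drawn. Both are primary alcohols, `C[C@@H](O)CCO` and `N#CCCCO`, and both give up dihydrogen to leave an aldehyde, as in `C[C@@H](O)C[CH2:8][OH:7]>>C[C@@H](O)C[CH:8]=[O:7].[H][H]`. C8-H8 breaks, O7-H7 breaks, and H8-H7 forms, with the reacting atoms in a ring of four atoms at the transition state. The one thing that varies is the group on C8: a 2-hydroxypropyl chain in one member, a 2-cyanoethyl chain in the other. In each case a methylene carbon sits directly on C8, and the hydroxyl or cyano function comes further out along the chain, away from every atom that gains or gives up a bond.

The forecaster reasoned that the cyano group would pull electron density away from C8 and from the hydrogen that has to leave it as a hydride. It expected this to make the cyano chain the costlier case, with nothing on that chain that could compensate. The forecaster thought the hydroxyl group would withdraw more weakly, and that its own hydrogen could lean toward O7. That contact should strengthen as H7 departs, and should stabilise the transition state beyond what it does for the starting alcohol. The forecaster concluded that the 2-hydroxypropyl member would have the lower barrier, by a small margin.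

A word on conventions: unless something else is named, an energy here is an electronic energy at ωB97M-V/def2-TZVP on geometries from B3LYP-D3(BJ)/def2-SVP in the gas phase, and a barrier is counted from the minimum at the reactant end of the path. Which member: the blind forecast that the 2-hydroxypropyl member would have the lower barrier holds: the barrier in electronic energy above the minimum at the reactant end of the path at ωB97M-V/def2-TZVP//B3LYP-D3(BJ)/def2-SVP in the gas phase for the 2-hydroxypropyl member, 87.7 kcal/mol, is lower than that for the 2-cyanoethyl member, 90.3 kcal/mol. The blind forecast of 2.0 kcal/mol for the gap by which the 2-hydroxypropyl member would lie below the other, both barriers taken in electronic energy above the minimum at the reactant end of the path at ωB97M-V/def2-TZVP//B3LYP-D3(BJ)/def2-SVP in the gas phase, came out 0.6 kcal/mol too small, which counts as a hit. From one chain to the other, the barrier in electronic energy above the minimum at the reactant end of the path at ωB97M-V/def2-TZVP//B3LYP-D3(BJ)/def2-SVP in the gas phase of the 2-hydroxypropyl member lies 2.6 kcal/mol below that of the 2-cyanoethyl member.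

Now the two transition states, bond by bond. For the terms, by bond order is meant the Wiberg bond order in the IAO basis, by charge the IAO charge, at B3LYP-D3(BJ)/def2-SVP. The varied group stands on C8. The bond to ask about next is C8-H8, where the share of its change in bond order that C8-H8 has made at the transition state of the 2-cyanoethyl member, 59%, and that at the transition state of the 2-hydroxypropyl member, 59%, are about the same. Opposite it in the ring is O7-H7, and here the share of its change in bond order that O7-H7 has made at the transition state of the 2-cyanoethyl member, 80%, and that at the transition state of the 2-hydroxypropyl member, 79%, are about the same. For the new bond between the two hydrogens, the share of its change in bond order that H7-H8 has made at the transition state of the 2-cyanoethyl member, 26%, and the share of its change in bond order that H8-H7 has made at the transition state of the 2-hydroxypropyl member, 27%, are about the same. Within the hydroxyl-bearing case, C8-H8 is further along than H8-H7 at the transition state of the 2-hydroxypropyl member, and at the transition state of the 2-hydroxypropyl member, H8-H7 is less advanced than O7-H7. With the cyano chain, at the transition state of the 2-cyanoethyl member, H7-H8 is less advanced than C8-H8, and at the transition state of the 2-cyanoethyl member, H7-H8 is less advanced than O7-H7. On the position along the path, the transition state is central in both members.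

Then the charges on the ring atoms. At the carbon, the charge on C8 at the transition state of the 2-cyanoethyl member, 0.18 e, and that at the transition state of the 2-hydroxypropyl member, 0.19 e, are about the same, and for the hydrogen leaving it, the charge on H8 at the transition state of the 2-cyanoethyl member, -0.03 e, and that at the transition state of the 2-hydroxypropyl member, -0.04 e, are about the same. On the oxygen side, the charge on O7 at the transition state of the 2-cyanoethyl member, -0.64 e, and that at the transition state of the 2-hydroxypropyl member, -0.63 e, are about the same, while the charge on H7 at the transition state of the 2-cyanoethyl member, 0.36 e, and that at the transition state of the 2-hydroxypropyl member, 0.35 e, are about the same.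

What remains is where each step ends: the reaction energy in electronic energy between the minima at the two ends of the path at ωB97M-V/def2-TZVP//B3LYP-D3(BJ)/def2-SVP in the gas phase for the 2-cyanoethyl member, 24.4 kcal/mol, is higher than that for the 2-hydroxypropyl member, 22.7 kcal/mol.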